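Start with the groups on the reacting atoms, as drawn: `COC(=O)[c:11]1[n:5][n:4][cH:2][n:1][n:3]1.CS[C:10]#[C:8]C>>COC(=O)[C@:11]12[N:5]=[N:4][C@H:2]([N:1]=[N:3]1)[C:8](C)=[C:10]2SC`. As drawn, from left to right, this step is a Diels-Alder reaction of an azine with an alkyne. What sits at those atoms? The azine is a six-membered ring of four nitrogens and two carbons, with C11 and C2 opposite each other in the ring. C11 carries the ester group, attached through its carbonyl carbon, and C2 carries one hydrogen. Each of the two has nitrogen on both sides: N3 and N5 flank C11, while N1 and N4 flank C2. Now look at the alkyne. Its triple bond joins C10 and C8; C10 carries a methylthio group, attached through sulfur, and C8 carries a methyl group.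

Which atoms are joined? Two bonds form, C11-C10 and C2-C8, so the ester-bearing carbon of the ring bonds to the sulfur-bearing carbon of the alkyne, and the hydrogen-bearing ring carbon bonds to the methyl-bearing one. What happens inside the ring? C11-N3, C11-N5, N1-C2 and N4-C2 drop to single bonds, while N3-N1 and N5-N4 each rise to a double bond. C10-C8 drops to a double bond.

And what is new in the product? It is a bicyclic cage with C11 and C2 as bridgeheads, linked by three two-atom bridges. C11 now bears the ester group, N3, N5 and C10; C2 bears its hydrogen, N1, N4 and C8.

In this class two molecules meet at the saddle point; its barriers here are measured from the separated molecules, at B3LYP-D3(BJ)/def2-SVP, on that level's own geometries and harmonic frequencies, each gas ideal at 1 atm, 298.15 K. The Gibbs free energy of activation is the electronic barrier plus the changes in zero-point energy and thermal enthalpy, plus the entropy term, which is minus the temperature times the change in entropy. This step has an electronic barrier of 6.4 kcal/mol; in free energy it stands at 23.2 kcal/mol: a correction of +16.8 kcal/mol. By itself the entropy term is +16.3 kcal/mol: two molecules that moved freely are one unit at the saddle point, and that motion is now vibration. Over 182 counted steps of the class: a median correction of +14.5 kcal/mol, +12.5 kcal/mol to +16.4 kcal/mol for four in five; this step's correction lies over that range. A margin of 2.0 kcal/mol around the electronic barrier plus 14.5 kcal/mol took in at least four in five of these steps: keep it for a further step. Checked on this step itself: 20.9 kcal/mol from the rule, 23.2 kcal/mol from the calculation, a distance of 2.3 kcal/mol, outside the margin. With the geometries unchanged, a better level, ωB97M-V/def2-TZVP, gives this step an electronic barrier of 13.5 kcal/mol.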